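`C/[CH:9]=[CH:1]/[CH:4]=[N:8]\O`

Four atoms carry all the change in this step: C9, C1, C4 and N8, and at the saddle point they form a ring of four atoms. The starting material is `C/[CH:9]=[CH:1]/[CH:4]=[N:8]\O`, an open chain. C9 bears the methyl group and is doubly bonded to C1. C1 is joined by a single bond to C4, and C4 is doubly bonded to N8, which carries the hydroxyl group. The product is `C[CH:9]1[N:8](O)[CH:4]=[CH:1]1`.

Reading the two drawings side by side tells what has to happen. The two ends of the chain meet and C9-N8 forms. C1-C9 drops to a single bond. C4-C1 rises to a double bond. C4-N8 drops to a single bond. The methyl group stays on C9 and the hydroxyl group stays on N8 throughout. One new bond, three bonds that change their order, and nothing leaves the molecule.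

For somebody who wants to use such a result, the open questions are plain. How high is the barrier for closing this chain? And how much does that number depend on the level at which it is evaluated? The saddle point and the minima on both sides of it were optimised once only, and the other levels are single points on those geometries. Here is the convention for every energy: the level is B3LYP-D3(BJ)/def2-SVP in the gas phase and the energies are given in electronic energy, unless something else is named; a barrier is counted from the minimum at the reactant end of the path.

Now the shifts. There are two other levels to look at. For the one, going from B3LYP-D3(BJ)/def2-SVP to M06-2X/def2-TZVP//B3LYP-D3(BJ)/def2-SVP, in electronic energy in the gas phase, raises the barrier, counted from the minimum at the reactant end of the path, by 1.9 kcal/mol. For the other, going from B3LYP-D3(BJ)/def2-SVP to ωB97M-V/def2-TZVP//B3LYP-D3(BJ)/def2-SVP, in electronic energy in the gas phase, moves the barrier, counted from the minimum at the reactant end of the path, by 0.1 kcal/mol, which counts as about the same.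

Now the barriers, in the same order of levels. In the calculation, on the geometries optimised at B3LYP-D3(BJ)/def2-SVP, the saddle point's and those of the minima on both sides, the barrier in electronic energy above the minimum at the reactant end of the path in the gas phase comes to 66.9 kcal/mol at B3LYP-D3(BJ)/def2-SVP, 68.8 kcal/mol at M06-2X/def2-TZVP and 67.0 kcal/mol at ωB97M-V/def2-TZVP.

What about the energy of the closed product against the open chain? At the geometry's own level the calculation gives a 27.1 kcal/mol reaction energy in electronic energy between the minima at the two ends of the path at B3LYP-D3(BJ)/def2-SVP in the gas phase. The next level in the series yields a 23.4 kcal/mol reaction energy in electronic energy between the minima at the two ends of the path at M06-2X/def2-TZVP//B3LYP-D3(BJ)/def2-SVP in the gas phase. The remaining one comes out with a 23.0 kcal/mol reaction energy in electronic energy between the minima at the two ends of the path at ωB97M-V/def2-TZVP//B3LYP-D3(BJ)/def2-SVP in the gas phase.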